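Here is today's step, and for now you have the structures alone: `CC[N:5](/[CH:6]=[N:1]/c1cccc(Cl)c1)[C:4](C)=O>>CC/[N:5]=[CH:6]/[N:1](c1cccc(Cl)c1)[C:4](C)=O`. The forecaster thought of one single motion here, with one carbon-nitrogen bond made as the other is broken. The step drawn here, read from left to right, is a 1,3-shift of an acyl group between the two nitrogens of an amidine. Read the drawing with me. The acetyl carbon C4 sits on N5, which also bears the ethyl group. C6 carries one hydrogen and links N5 to N1, and N1 bears the chlorophenyl ring. On the right of the arrow, C4 sits on N1. So C4-N1 forms and C4-N5 breaks, while N5-C6 rises to a double bond and C6-N1 drops to a single bond.

What should all this cost? The forecaster reasoned that N1 would have to attack C4 with its lone pair already engaged in the double bond, a mistaken premise, since an imine nitrogen's lone pair sits in an in-plane orbital and is no part of that bond. It argued that the amide character between N5 and the acetyl group would have to be partly given up before N1 could bond. The cyclic geometry of the shift should cost energy as well. The forecaster thought that the closeness of N1 to C4 would keep the price in check. The forecaster inferred a figure for the barrier from those costs.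

And the shape of the transition state? The forecaster judged that neither end of the path would be clearly favoured. It concluded that the transition state would sit near the midpoint, with C4 roughly equidistant from the two nitrogens. The forecaster expected both partial bonds to be stretched from their amide lengths. It expected C4-N1 to be a shade shorter than C4-N5 because bonding to the less basic aryl nitrogen would need to be somewhat advanced.

Now to the calculation, and to its convention: unless the sentence names something else, read every energy as electronic energy at ωB97M-V/def2-TZVP on geometries from B3LYP-D3(BJ)/def2-SVP in the gas phase and every barrier as measured from the minimum at the reactant end of the path. How high is the climb? The calculation gives a barrier that comes to 37.7 kcal/mol in electronic energy above the minimum at the reactant end of the path at ωB97M-V/def2-TZVP//B3LYP-D3(BJ)/def2-SVP in the gas phase. The blind forecast of 30.0 kcal/mol for the barrier in electronic energy above the minimum at the reactant end of the path at ωB97M-V/def2-TZVP//B3LYP-D3(BJ)/def2-SVP in the gas phase turned out 7.7 kcal/mol too low. Next comes a 5.7 kcal/mol reaction energy in electronic energy between the minima at the two ends of the path at ωB97M-V/def2-TZVP//B3LYP-D3(BJ)/def2-SVP in the gas phase. At this level the two ends lie further apart in energy than the forecaster expected, with the reactant end favoured.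

Now the geometry. What happens to the bond that breaks? The optimised structures pair C4-N5 at 1.42 Å at the reactant end of the path with C4-N5 at 1.81 Å at the transition state. The forecast of 1.97 Å for C4-N5 turned out 0.16 Å too long. And the bond that forms? Here you find C4-N1 at 1.42 Å at the product end of the path beside C4-N1 at 1.76 Å at the transition state. The forecast of 1.93 Å for C4-N1 turned out 0.17 Å too long.

One convention for what comes next: the bond orders are of Wiberg's kind, in the IAO basis and the charges are IAO charges, at B3LYP-D3(BJ)/def2-SVP. How far has each bond come? In the optimised structure you read a C4-N5 bond order of 0.51 at the transition state and a C4-N1 bond order of 0.54. The amidine bonds show an N5-C6 bond order of 1.53 and a C6-N1 bond order of 1.36. What about the charges? Compare -0.32 e on N1 at the reactant end of the path with -0.23 e on N1 at the transition state. For the other nitrogen, set -0.16 e on N5 at the reactant end of the path beside -0.23 e on N5 at the transition state. The acetyl carbon shows 0.43 e on C4 at the reactant end of the path and 0.45 e on C4 at the transition state.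

Now put the bond orders on a scale from one end of the path to the other. C4-N5 stands at 54% of its change in bond order, and C4-N1 stands at 51% of its change in bond order. At the transition state, C4-N5 and C4-N1 are about equally far along. The two forming and breaking bonds have made 52% of their change in bond order on average at the transition state, with a synchronicity of 0.97 at the transition state. The blind forecast that the transition state would be central holds: this is a central transition state.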